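`COC(=O)[C:6](S(C)(=O)=O)=[N+:9]=[N-:1].c1cc([C:7]#[CH:2])ccn1`

Two new bonds have to be made here, C6-C7 and N1-C2, and the step that makes them is drawn as `COC(=O)[C:6](S(C)(=O)=O)=[N+:9]=[N-:1].c1cc([C:7]#[CH:2])ccn1>>COC(=O)[C@@:6]1(S(C)(=O)=O)[N:9]=[N:1][CH:2]=[C:7]1c1ccncc1`. As drawn, from left to right, this step is a 1,3-dipolar cycloaddition of a diazo compound to an alkyne. As drawn, no bond breaks: beside the two new bonds, the remaining changes are changes of bond order. C6-N9 drops to a single bond. C7-C2 is a triple bond in the alkyne and a double bond in the product. N9-N1 is drawn as a double bond on both sides of the arrow.

The diazo compound `COC(=O)[C:6](=[N+:9]=[N-:1])S(C)(=O)=O` brings a chain of three atoms, C6, N9 and N1, in which N9 carries the formal positive charge and N1 the formal negative charge. C6 is the diazo carbon and bears no hydrogen: it is bonded to a methyl ester group through the carbonyl carbon and to a methylsulfonyl group through sulfur. The alkyne `[CH:2]#[C:7]c1ccncc1` brings two atoms, C7 and C2. C2 is the terminal carbon and carries the one alkyne hydrogen. C7 is the inner carbon and is joined directly to a pyridine ring, at the ring carbon para to the ring nitrogen. Each end of the diazo chain meets one alkyne carbon: C6 meets C7, the carbon with the pyridine ring, and N1 meets C2, the carbon with the hydrogen.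

The product `COC(=O)[C@@:6]1(S(C)(=O)=O)[N:9]=[N:1][CH:2]=[C:7]1c1ccncc1` has a five-membered ring made of C6, N9, N1, C2 and C7. Its double bonds are N9-N1 and C2-C7, and C6 is the one ring atom with four single bonds. C6 still carries the ester and methylsulfonyl groups, and with N9 and C7 as its other neighbours it is a stereocentre. C7 still carries the pyridine ring and stands next to C6 in the new ring, while C2 still carries its hydrogen and is now bonded to N1. At the saddle point the reacting atoms form a ring of five atoms. One path was followed from that saddle point down to both ends.

Counted from the complex of the two partners, the energies are electronic, at B3LYP-D3(BJ)/def2-SVP in the gas phase; how far a bond has come is measured by the share made of its change in Wiberg bond order from end to end of the path. 27.0 kcal/mol up to the saddle point, -38.2 kcal/mol from end to end of the path. The saddle point has C6-C7 at 2.33 Å (bond order 0.27) and N1-C2 at 2.06 Å (bond order 0.39). On the mean the two forming bonds have come 30% of their way at the saddle point; the 233 steps of its class computed alike show a median of 27%, eight of ten between 23% and 30%: this step lies at the upper edge of that span, within a point of its end. Up to a reaction energy of -44.0 kcal/mol, their median, these steps make up the more downhill half, with saddle points at a median of 25%; the other half at 28%: in this class the bonds have come less far at the saddle points of the more downhill steps; this step is of the less downhill half. Three classes, computed alike and ordered by their median reaction energies, each with that median and, behind it, the median of how far the bonds have come at its saddle points: this step's own class, 233 steps: -44.0 kcal/mol, 27%; 94 steps of the kind a six-electron ring closure of a dienylketene to a cyclohexa-2,4-dienone: -28.2 kcal/mol, 28%; 284 steps of the kind a four-electron ring opening of a 1-azetine: -6.2 kcal/mol, 46%. Within 4 points of the median of this step's class: there lie eight of ten or more of its steps, and so much a next step of the class has to allow for; less far the more downhill that next step is.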